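Which bonds change in this step, `[Pd:6](<-[P:5](C(C)(C)C)(C(C)(C)C)C(C)(C)C)([Br:1])[CH2:2][CH2:4]c1c(Oc2ccnc3sc(C(=O)N)c(N)c23)cccc1>>[PdH:6]<-1(<-[CH:4](=[CH2:2]1)c1c(Oc2ccnc3c2c(N)c(s3)C(N)=O)cccc1)([Br:1])<-[P:5](C(C)(C)C)(C(C)(C)C)C(C)(C)C`? By the drawing, Pd6-H4 forms, and C4-H4 breaks; C4 joins Pd6 as part of the bound alkene. What happens here is a beta-hydride elimination at palladium. Arrows in the drawing mark ligand atoms that lend electrons to the metal, and neighbouring carbons with arrows are held side-on as one unit. In the starting complex Pd6 holds tri-tert-butylphosphine and bromide. Pd6 also holds C2, and C4 carries an aryl ring whose ortho position bears an ether oxygen leading to a fused pyridine and thiophene with an amine and a primary amide. At the start H4 and C4 are held by Pd6 in an agostic contact that is not drawn. On Pd6, C2 lies opposite P5 at the start and the former H4 opposite Br1 at the end, and no rearranged form was examined. A neural network potential named OrbMol v2 yielded the energies and geometries.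

The forecaster saw the structures, the kind of step and a remark on the starting form, and no number. The forecaster reasoned that the contact already held C4-H4 stretched and aligned opposite the bromide, leaving only a small rotation and further transfer of H4 to Pd6, with no ligand lost, and so the barrier had to be small. It judged C2 opposite the phosphine an unhappy placement of two strong donors, a strain that eased as the alkyl became a side-on alkene, while the hydride reached a comfortable site opposite the weak bromide and cis to the phosphine. The aryl ring on C4 promised conjugation with the new double bond and support for the partial positive charge there, but a substituted alkene held less firmly beside the huge phosphine, and the ortho aryloxy group added crowding. Palladium hydride alkene species also tended to sit slightly above agostic alkyls, even with good back-donation from the electron-rich metal, and the forecaster settled on a mildly uphill step. It placed the saddle late, as was common for palladium, with Pd6-H4 almost a full hydride bond, C4-H4 largely broken on a flat stretch of surface, and the way back only a small climb.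

Here is what came out. OrbMol v2 approximates ωB97M-V/def2-TZVPD; a small network taught at this level on like steps corrected the electronic energies. Zero-point energy is not part of the electronic energies, and a hydrogen moves in this step. Gas-phase electronic energy is meant, measured from the first minimum. The path crosses a saddle point 3.5 kcal/mol above the start. The barrier comes from a single starting conformer. For the barrier the forecast was 5.0 kcal/mol, 1.5 kcal/mol too high. Counted from the start, the final form is 1.3 kcal/mol higher. For the end minus the start the guess came to 2.5 kcal/mol, 1.2 kcal/mol too high. One barrier of the step, forward or back, is near the error of the method.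

Now the geometry. C4-H4 runs from 1.18 Å in the starting form to 1.64 Å at the top of the barrier. For C4-H4 at the saddle point the forecast stood at 1.50 Å, 0.14 Å too short. Pd6-H4 is 1.55 Å at the top of the barrier and 1.51 Å in the final form. On Pd6-H4 at the saddle the forecaster said 1.60 Å, which is 0.05 Å too long. In the starting form Pd6-C4 is 2.34 Å, at the top of the barrier 2.27 Å. Pd6-C2 stands at 2.14 Å at the top of the barrier, against 2.01 Å in the starting form and 2.32 Å in the final form. In the starting form C2-C4 is 1.49 Å, at the top of the barrier 1.40 Å, in the final form 1.36 Å. In the starting form Pd6-P5 is 2.44 Å, at the top of the barrier 2.37 Å, in the final form 2.32 Å. At the top of the barrier Pd6-Br1 reads 2.52 Å; it is 2.45 Å in the starting form and 2.56 Å in the final form.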